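The bonds at stake in `Fc1ccc([C:2]#[CH:3])cc1.C[BH:1]C>>C[B:1](C)[C:2](c1ccc(F)cc1)=[CH2:3]` are three: C2-B1 and C3-H1 form, and B1-H1 breaks. On the left, C2 is the inner carbon of the alkyne and carries the fluorophenyl ring, while C3 is the terminal carbon with one hydrogen of its own. Boron carries two methyl groups and H1. On the right, boron stands on C2, the carbon that bears the ring, and the former H1 stands on C3, which is now a methylene end. The C2-C3 link is drawn triple on the left and double on the right. The methyl groups stay on boron, and the fluorine stays on its ring.

As drawn, from left to right, this step is a hydroboration of an alkyne by a free monomeric borane, boron and hydrogen adding to one side over four centres.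

The saddle point and the minima on both sides were optimised at B3LYP-D3(BJ)/def2-SVP in the gas phase. The further levels are ωB97X-D/6-311+G(d,p) and ωB97X-D/def2-TZVP, taken in that order, each as a single point on those structures. How high does the saddle point stand at the level that located it? What do the two further levels give for the same structures? And how far does each stand from the level of the geometry?

For all that comes next, energies are given in electronic energy at B3LYP-D3(BJ)/def2-SVP in the gas phase, unless something else is named, and a barrier is counted from the separated molecules. The calculation assigns this step a barrier of 2.5 kcal/mol in electronic energy above the separated molecules at B3LYP-D3(BJ)/def2-SVP in the gas phase. The first single point gives a barrier of 4.1 kcal/mol in electronic energy above the separated molecules at ωB97X-D/6-311+G(d,p)//B3LYP-D3(BJ)/def2-SVP in the gas phase. The second comes out with a barrier of 4.3 kcal/mol in electronic energy above the separated molecules at ωB97X-D/def2-TZVP//B3LYP-D3(BJ)/def2-SVP in the gas phase.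

Now the two ends of the step, the separated reactants and the vinylborane product `C=C(B(C)C)c1ccc(F)cc1`. The level of the geometry assigns them a -50.6 kcal/mol reaction energy in electronic energy between the separate, relaxed molecules of the two sides at B3LYP-D3(BJ)/def2-SVP in the gas phase. The first single point yields a -49.7 kcal/mol reaction energy in electronic energy between the separate, relaxed molecules of the two sides at ωB97X-D/6-311+G(d,p)//B3LYP-D3(BJ)/def2-SVP in the gas phase. The second yields a -48.8 kcal/mol reaction energy in electronic energy between the separate, relaxed molecules of the two sides at ωB97X-D/def2-TZVP//B3LYP-D3(BJ)/def2-SVP in the gas phase.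

That leaves the barrier of each further level, set against the level of the geometry and taken in the same order. Going from B3LYP-D3(BJ)/def2-SVP to ωB97X-D/6-311+G(d,p)//B3LYP-D3(BJ)/def2-SVP, in electronic energy in the gas phase, raises the barrier, counted from the separated molecules, by 1.6 kcal/mol. Likewise, going from B3LYP-D3(BJ)/def2-SVP to ωB97X-D/def2-TZVP//B3LYP-D3(BJ)/def2-SVP, in electronic energy in the gas phase, raises the barrier, counted from the separated molecules, by 1.8 kcal/mol.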